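`C1CC1C1([S@@H+:8][SiH2-:7])CC1`

Start from the drawing and take nothing on trust. The molecule holds two three-membered carbon rings, joined to each other by a single bond. One carbon of that pair carries S8. S8 bears a formal plus charge and holds H8. Its other neighbour is Si7, which bears a formal minus charge and two hydrogens of its own. So the two formal charges stand on adjacent atoms, and H8 stands on the positive one. The reaction as drawn is `C1CC1C1([S@@H+:8][SiH2-:7])CC1>>C1CC1C1([S:8][SiH3:7])CC1`. The step drawn here, read from left to right, is a shift of a hydrogen from sulfur to silicon in the Lewis adduct of a silylene with a single thiol molecule, the second half of the insertion into the S-H bond, computed in the gas phase. On the right-hand side neither S8 nor Si7 bears a formal charge, and Si7 holds three hydrogens, the former H8 among them. S8 keeps its carbon neighbour and its bond to Si7. Two bonds change in the drawing: Si7-H8 forms and S8-H8 breaks. The ring carbons lie outside that list. Only S8 and Si7 carry labels; H8 is named after the atom it starts on.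

Three things stay open: the height of the climb for H8, the place of the transition state on the path, and the energy of the product end against the reactant end. Two conventions hold for all that comes. Unless something else is named, barriers are counted from the minimum at the reactant end of the path and given in electronic energy, in the gas phase, at B3LYP-D3(BJ)/def2-SVP. In addition, the bond orders are of Wiberg's kind, in the IAO basis.

Look at H8, the atom that has to move. How far does it stand from Si7, and what order does S8-H8 carry? 11% of the way along the stretch of the path in which the bonds change, the electronic energy at B3LYP-D3(BJ)/def2-SVP in the gas phase lies 10.5 kcal/mol above the minimum at the reactant end of the path; Si7-H8 measures 2.19 Å (bond order 0.09), S8-H8 measures 1.37 Å (0.88).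

A sceptic asks for the height of the climb at each of two levels of theory. How high is the barrier? The calculation gives a barrier of 14.4 kcal/mol in electronic energy above the minimum at the reactant end of the path at B3LYP-D3(BJ)/def2-SVP in the gas phase. Beside it stands a barrier of 18.3 kcal/mol in electronic energy above the minimum at the reactant end of the path at ωB97M-V/def2-TZVP//B3LYP-D3(BJ)/def2-SVP in the gas phase.

Now the place of the saddle point. Where does the transition state lie? The transition state is reached at 62% of the stretch of the path in which the bonds change. And by the bond changes, how does it rate? Judged by how far the bond changes have come at the transition state, 59% on average (under 40% early, over 60% late), the transition state is central; the per cent of the stretch says where it lies on the way, which is another measure.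

Which distances and orders does the transition state give for Si7-H8 and S8-H8? 62% of the way along the stretch of the path in which the bonds change, the electronic energy at B3LYP-D3(BJ)/def2-SVP in the gas phase lies 14.4 kcal/mol above the minimum at the reactant end of the path; Si7-H8 measures 1.64 Å (bond order 0.55), S8-H8 measures 1.63 Å (0.42). The path goes on beyond the point at 62% of that stretch: the energy there is still 59.9 kcal/mol above the minimum at the product end of the path. The step comes with a -45.5 kcal/mol reaction energy in electronic energy between the minima at the two ends of the path at B3LYP-D3(BJ)/def2-SVP in the gas phase.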